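`c1cc(S(=O)(=O)N2CC[CH:3]([C:6]([NH:2][c:5]3ccccc3Br)=[O:7])[CH2:1]C2)c(C)cc1C`

Start with the rings, as that answers your question about what can turn here: a benzene ring carrying a pair of methyl groups is tied through a sulfonyl group to the ring nitrogen of a piperidine, and from C3, across that piperidine, a carbonyl carbon C6 leads through N2 to a second benzene ring. Here is the molecule: `c1cc(S(=O)(=O)N2CC[CH:3]([C:6]([NH:2][c:5]3ccccc3Br)=[O:7])[CH2:1]C2)c(C)cc1C`. No bond forms or breaks: this is a rotation about the carbon-nitrogen bond in an N-aryl amide. On C6 sit O7 and C3, and C1 is a ring carbon beside C3; on N2 sit H2 and C5, a ring carbon with bromine on the ring position next to it. Behind energies and geometries stands a neural network potential named OrbMol v2. The drawing leaves several questions open. Which group on N2 stands beside O7 at each end, and where do both go midway? Does N2 keep its bonds in a single plane on the way, or does it fold? Does C6-N2 stretch as it turns, and do its neighbours C6-O7 and C6-C3 respond? Do C3-C6 and N2-C5 stay put? How much energy does the turn cost, and do the ends lie level?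

In the form it leaves C5 stands on the side of O7, and in the form it reaches H2 does. The torsion O7-C6-N2-H2 reads 66° in the transition structure, against about 180° in the form it leaves and about 15° in the form it reaches. The torsion O7-C6-N2-C5 moves from about -5° in the form it leaves to -68° in the transition structure and to about 175° in the form it reaches. At the transition state both groups on N2 lean toward O7, one on each face of the carbonyl plane. At the saddle point the angle sum at N2 comes to about 345°; it is 360° in the form it leaves and 357° in the form it reaches. In the form it leaves C6-N2 is 1.37 Å, at the saddle point 1.45 Å, in the form it reaches 1.38 Å. C6-O7 runs from 1.21 Å in the form it leaves to 1.20 Å at the saddle point and to 1.21 Å in the form it reaches. In the form it leaves C6-C3 is 1.52 Å, at the transition state 1.51 Å, in the form it reaches 1.52 Å. OrbMol v2 approximates ωB97M-V/def2-TZVPD. A turn about C3-C6 comes with the motion: the torsion C1-C3-C6-O7 runs from about 85° in the form it leaves to 118° at the saddle point and to about -105° in the form it reaches. N2-C5 turns as well on the way. Gas-phase electronic energy is meant, counted from the starting form. The turn meets a barrier of 15.2 kcal/mol. The path was followed from one initial conformer. The end lies 1.8 kcal/mol above the start, and the profile gives 13.4 kcal/mol for the reverse step. Only one of the two paths over the top was calculated.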